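Groups at the reacting atoms, straight from the drawing. On one side sits carbonic acid, `O[C:2](O)=[O:1]`: C2 is the carbonyl carbon, double-bonded to O1 and carrying two hydroxyl groups, and those three oxygens are all it bears. On the other side sits vinylamine, `C=[CH:8][NH2:9]`: C8 is the inner vinyl carbon, holding the amino nitrogen N9 and one hydrogen, with its double bond running out to a methylene end. N9 carries two hydrogens and has C8 as its sole carbon neighbour. The drawn product is `C=[CH:8][O:1][C:2](O)(O)[NH2:9]`. The steps of its class are taken from two public data sets and computed anew: those in which the same pattern of bonds between the same elements forms, breaks and changes in order.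

Now the bonds, all in the same step. C2-N9 forms and N9-C8 breaks, taking the amino group off the vinyl carbon and onto the carbonyl carbon. O1-C8 forms, and C2-O1 drops to a single bond. At the saddle point the reacting atoms C2, O1, C8 and N9 form a ring of four atoms. Note for later: as drawn, no hydrogen changes its partner. The two hydroxyl groups stay on C2, both hydrogens stay on N9, and the hydrogen on C8 and the carbon-carbon double bond stay where they are. Both reactants are neutral as drawn, and so is the product, which keeps every atom of the two molecules. New in the product: C2 is a saturated carbon bearing four heteroatoms, namely O1, N9 and the two hydroxyl oxygens, and C8 bears O1 in the position that N9 held, leaving O1 as a bridge between C2 and the vinyl group.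

On geometries from B3LYP-D3(BJ)/def2-SVP throughout: electronic energies in the gas phase, with barriers from the separated molecules. 65.8 kcal/mol at M06-2X/def2-TZVP, 64.7 kcal/mol at ωB97M-V/def2-TZVP: this step's barrier moves by -1.1 kcal/mol between the two. The 121 steps of its class computed alike show -1.0 kcal/mol in the median for that change, eight of ten between -2.4 kcal/mol and -0.1 kcal/mol: this step lies inside that span. What to allow for on a next step of this class computed alike: 1.4 kcal/mol around the barrier at M06-2X/def2-TZVP with the class's median added, as in eight of ten or more of these steps. For this step the sum is 64.8 kcal/mol and the barrier at ωB97M-V/def2-TZVP 64.7 kcal/mol: 0.1 kcal/mol apart, within the allowance; with nothing added the two barriers lie 1.1 kcal/mol apart; this step is itself among the 121 steps counted.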